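`CC[CH2:7][C@H:6](CC)[N+:4](C)(C)[O-:2]`

H7-O2 forms, H7-C7 breaks and C6-N4 breaks in `CC[CH2:7][C@H:6](CC)[N+:4](C)(C)[O-:2]>>CC/[CH:7]=[CH:6]/CC.C[N:4](C)[OH:2]`. C7-C6 rises to a double bond. N4 is bonded to C6 and carries the positive formal charge; O2 is bonded to N4 and carries the negative one; H7 is bonded to C7, the neighbour of C6. H7 has to pass from C7 to O2, and N4 has to leave C6 with O2 still attached. The step drawn here, read from left to right, is a Cope elimination.

How high is the saddle point between these two ends? Several numbers answer that for one and the same structure, all of them correct, and each has to name what it counts. The level is ωB97M-V/def2-TZVP//B3LYP-D3(BJ)/def2-SVP in the gas phase, the energies are given in electronic energy and a barrier is counted from the reactant at its lowest located minimum, unless something else is named. Here the calculation finds a 25.8 kcal/mol barrier in electronic energy above the reactant at its lowest located minimum at ωB97M-V/def2-TZVP//B3LYP-D3(BJ)/def2-SVP in the gas phase.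

What becomes of that figure as the bare electronic energy gives way to other kinds of energy? Zero-point energy comes in next, with a 21.3 kcal/mol barrier in electronic energy with zero-point energy above the reactant at its lowest located minimum at ωB97M-V/def2-TZVP//B3LYP-D3(BJ)/def2-SVP in the gas phase. Enthalpy brings a 21.5 kcal/mol barrier in enthalpy above the reactant at its lowest located minimum at ωB97M-V/def2-TZVP//B3LYP-D3(BJ)/def2-SVP in the gas phase. Free energy is the next kind, and there the saddle point stands at a 20.6 kcal/mol barrier in free energy (harmonic, 1 atm) above the reactant at its lowest located minimum at ωB97M-V/def2-TZVP//B3LYP-D3(BJ)/def2-SVP in the gas phase. Taken at the level of the geometry, going from electronic energy to free energy (harmonic, 1 atm) at B3LYP-D3(BJ)/def2-SVP in the gas phase lowers the barrier, counted from the reactant at its lowest located minimum, by 5.2 kcal/mol.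

What does the handling of soft vibrations do to the free energy? The treatment after Grimme gives each vibration an entropy between that of a harmonic oscillator and that of a free rotor, closer to the rotor the softer the vibration, while zero-point energy and enthalpy stay harmonic. With this treatment the saddle point stands at a 20.8 kcal/mol barrier in free energy (low modes after Grimme, 1 atm) above the reactant at its lowest located minimum at ωB97M-V/def2-TZVP//B3LYP-D3(BJ)/def2-SVP in the gas phase.

And the standard state? Changing it gives a 20.6 kcal/mol barrier in free energy (harmonic, 1 M) above the reactant at its lowest located minimum at ωB97M-V/def2-TZVP//B3LYP-D3(BJ)/def2-SVP in the gas phase. Beside that stands a 20.8 kcal/mol barrier in free energy (low modes after Grimme, 1 M) above the reactant at its lowest located minimum at ωB97M-V/def2-TZVP//B3LYP-D3(BJ)/def2-SVP in the gas phase.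

From where is the climb counted? The path has a minimum of its own at the end where the reactant stands, and that point can serve as a zero too. From there the count comes to a 25.8 kcal/mol barrier in electronic energy above the minimum at the reactant end of the path at ωB97M-V/def2-TZVP//B3LYP-D3(BJ)/def2-SVP in the gas phase.

Where does the step lead? The step has a reaction energy of -1.7 kcal/mol in electronic energy between the minima at the two ends of the path at ωB97M-V/def2-TZVP//B3LYP-D3(BJ)/def2-SVP in the gas phase. The same step shows a reaction energy of -5.1 kcal/mol in electronic energy between the minima at the two ends of the path at B3LYP-D3(BJ)/def2-SVP in the gas phase.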